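`c1ccc([C:1]#[N+:7][CH2-:8])cc1.C/[CH:4]=[CH:3]\C=O`

Read from the structures as drawn, C1 carries a phenyl group in one reaction and a hydrogen in the other. In both, C1 is joined by a triple bond to N7, which bears a formal positive charge, and N7 is joined to C8, a methylene end with a formal negative charge. The two molecules are `[CH2-][N+]#Cc1ccccc1` and `C#[N+][CH2-]`. Their common partner is `C/[CH:4]=[CH:3]\C=O`, where C3 carries the carbonyl group and C4 a methyl group. The phenyl reaction is drawn in full as `c1ccc([C:1]#[N+:7][CH2-:8])cc1.C/[CH:4]=[CH:3]\C=O>>C[C@H:4]1[CH2:8][N:7]=[C:1](c2ccccc2)[C@H:3]1C=O`. In each member two bonds form, C1-C3 and C8-C4, while C1-N7 drops to a double bond and C3-C4 drops to a single bond. The product `C[C@H]1CN=C(c2ccccc2)[C@H]1C=O` holds a five-membered ring, as does its hydrogen counterpart `C[C@@H]1CN=C[C@@H]1C=O`.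

The varied group stands directly on C1, an atom that gains a bond. C8, at the other end of the chain, carries the same hydrogens in both members. What does the exchange of hydrogen for phenyl do to the barrier? What happens at C1-C3, the new bond on the carbon that carries the group, and what at C8-C4? How evenly do the two bonds form, and where does the step end?

Here the level is ωB97M-V/def2-TZVP//B3LYP-D3(BJ)/def2-SVP in the gas phase, energies are told in electronic energy and a barrier is measured from the separated molecules, save where something else is named. Going from the hydrogen member to the phenyl member lowers the barrier in electronic energy above the separated molecules at ωB97M-V/def2-TZVP//B3LYP-D3(BJ)/def2-SVP in the gas phase by 4.0 kcal/mol, from 4.2 kcal/mol to 0.2 kcal/mol.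

The transition states come next, and C1-C3 is the bond at the varied position. C1-C3 at the transition state of the phenyl member, 2.58 Å, is longer than that bond at the transition state of the hydrogen member, 2.51 Å. The other new bond stands beside it in each member: C1-C3 at the transition state of the phenyl member, 2.58 Å, is longer than C8-C4, 2.39 Å, and C1-C3 at the transition state of the hydrogen member, 2.51 Å, is longer than C8-C4, 2.38 Å. Bond orders are Wiberg bond orders in the IAO basis, at B3LYP-D3(BJ)/def2-SVP. The two members are about the same in the C8-C4 distance and the mean share of their change in bond order that the two forming bonds have made, all at the transition state. How evenly do the two new bonds develop? The synchronicity at the transition state of the hydrogen member, 0.79, is larger than that at the transition state of the phenyl member, 0.72. And the place of the saddle point on the path? The transition state is early in both members.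

Where does the step end? The reaction energy in electronic energy between the separate, relaxed molecules of the two sides at ωB97M-V/def2-TZVP//B3LYP-D3(BJ)/def2-SVP in the gas phase for the phenyl member, -75.4 kcal/mol, is lower than that for the hydrogen member, -72.9 kcal/mol. The pair also has barriers from the geometry calculation, and there the barrier in electronic energy above the separated molecules at B3LYP-D3(BJ)/def2-SVP in the gas phase for the phenyl member, -3.1 kcal/mol, is lower than that for the hydrogen member, 2.8 kcal/mol.

Does the C1-C3 distance at the transition state go along with the barrier here?

In this pair the lower barrier in electronic energy above the separated molecules at ωB97M-V/def2-TZVP//B3LYP-D3(BJ)/def2-SVP in the gas phase goes with the longer C1-C3 distance at the transition state.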